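The bonds to be made in `c1ccc([C:3]#[N+:4][CH2-:5])cc1.Brc1ccc([C:7]#[CH:8])cc1>>Brc1ccc([C:7]2=[CH:8][CH2:5][N:4]=[C:3]2c2ccccc2)cc1` are C3-C7 and C5-C8, and no bond is broken outright. As drawn, from left to right, this step is a 1,3-dipolar cycloaddition of a nitrile ylide to an alkyne. The nitrile ylide `c1ccc([C:3]#[N+:4][CH2-:5])cc1` offers a chain of three atoms: C3, N4 and C5. C3 carries an unsubstituted phenyl ring and is drawn with a triple bond to N4. N4 bears the formal positive charge and a single bond to C5. C5 is a methylene end with two hydrogens and the formal negative charge. The alkyne `Brc1ccc([C:7]#[CH:8])cc1` offers its two triply bonded carbons. C8 is the terminal carbon and bears one hydrogen. C7 bears a phenyl ring with a bromine atom para to the alkyne, and no bond to that bromine changes. Each end of the three-atom chain meets one alkyne carbon: C3 bonds to C7, the substituted carbon, and C5 bonds to C8, the carbon with the hydrogen. The C7-C8 triple bond becomes a double bond. The product `Brc1ccc([C:7]2=[CH:8][CH2:5][N:4]=[C:3]2c2ccccc2)cc1` holds a new five-membered ring made up of C3, C7, C8, C5 and N4. In this ring C3 bears the phenyl ring and a double bond to N4, C7 bears the bromophenyl ring, and C5 is a methylene group between N4 and C8. The two aryl-bearing carbons are now neighbours, and the product is neutral as drawn, with no formal charges. Electronic energies in the gas phase, barriers from the separated molecules; both levels on geometries from B3LYP-D3(BJ)/def2-SVP. 2.3 kcal/mol at B3LYP-D3(BJ)/def2-SVP, 4.4 kcal/mol at B3LYP-D3(BJ)/def2-TZVP: this step's barrier moves by +2.1 kcal/mol between the two. That move has a median of +1.6 kcal/mol in its class (50 steps computed alike) and runs from +1.3 kcal/mol to +2.2 kcal/mol in eight of ten: this step lies inside that span. For a next step of this class computed alike: add the class's median to the barrier at B3LYP-D3(BJ)/def2-SVP and allow for 0.6 kcal/mol: in eight of ten or more of these steps the sum lay that near the barrier at B3LYP-D3(BJ)/def2-TZVP. For this step too the sum came within the allowance: 3.9 kcal/mol, 0.5 kcal/mol from its barrier at B3LYP-D3(BJ)/def2-TZVP; without the median added the miss is 2.1 kcal/mol; this step is itself among the 50 steps counted.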